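The forecaster's first thought on seeing `C/[N:4]=[C:1](\c1ccc(C2CC2)cc1)[N:3]=[N+:2]=[N-:5]>>C[n:4]1[c:1](-c2ccc(C3CC3)cc2)[n:3][n:2][n:5]1` was that the lone pair on N4 would attack the terminal azide nitrogen N5.

As drawn, from left to right, this step is an azide-tetrazole ring closure.

What can be read off the drawing? C1 carries the aryl ring with its cyclopropyl group, and it is bonded to both N3 and N4. N4 bears the methyl group, and N3 starts the azide chain that runs through N2 to N5. The product holds a five-membered ring of four nitrogens and one carbon, with the methyl group and the aryl ring on neighbouring ring atoms. The one bond that must form is N4-N5, and no bond breaks as drawn.

What should such a closure cost, and what should its saddle point look like? The forecaster reasoned that the pi system would reorganize over the atoms of the ring in a concerted way. It expected the aryl group on C1 to lower the barrier somewhat. The methyl group on N4 should make that nitrogen somewhat more nucleophilic. The forecaster inferred its figure for the barrier from that concerted picture. The forecaster expected N4-N5 to stay long at the saddle point, between its final length and the open-chain separation. It reasoned that the ring would be partly formed there and the pi system partly reorganized, and it concluded that the transition state would be central.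

What does the calculation say, and on what terms? Unless something else is named, an energy here is an electronic energy at ωB97M-V/def2-TZVP on geometries from B3LYP-D3(BJ)/def2-SVP in the gas phase, and a barrier is counted from the reactant at its lowest located minimum.

How high is the climb? The calculation gives a 13.7 kcal/mol barrier in electronic energy above the reactant at its lowest located minimum at ωB97M-V/def2-TZVP//B3LYP-D3(BJ)/def2-SVP in the gas phase. The blind forecast of 18.0 kcal/mol for the barrier in electronic energy above the reactant at its lowest located minimum at ωB97M-V/def2-TZVP//B3LYP-D3(BJ)/def2-SVP in the gas phase was 4.3 kcal/mol too high.

Where do the two sides stand against each other? Computed for the full step is a reaction energy of -23.6 kcal/mol in electronic energy between the separate, relaxed molecules of the two sides at ωB97M-V/def2-TZVP//B3LYP-D3(BJ)/def2-SVP in the gas phase.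

How close have the two ends of the chain come at the saddle point? A distance needs a yardstick. The product end of the path offers an N4-N5 distance of 1.35 Å at the product end of the path, and the transition state has an N4-N5 distance of 2.20 Å at the transition state. The forecast of 2.00 Å for N4-N5 was 0.20 Å too short.

Bonding needs a second measure beside the length. By bond order is meant the Wiberg bond order in the IAO basis, by charge the IAO charge, at B3LYP-D3(BJ)/def2-SVP.

Has charge moved on the two atoms that meet? On the nitrogen bearing the methyl group, the path opens with -0.32 e on N4 at the reactant end of the path and reaches -0.25 e on N4 at the transition state. At the azide terminus it opens with -0.14 e on N5 at the reactant end of the path and reaches -0.08 e on N5 at the transition state.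

How much of the new bond exists at the transition state? The optimised structure has a bond order of 0.31 for N4-N5, and N4-N5 has covered 23% of the way to its product bond order. The chain around it carries a bond order of 1.08 for C1-N3, a bond order of 1.73 for N4-C1 and a bond order of 2.20 for N2-N5.

Where, then, does the saddle point lie on the path? The blind forecast that the transition state would be central does not hold: the saddle point is early.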